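The ring of atoms in which the bonds change is where I start with any scheme, and here the scheme is `FC(F)(F)[C:1]([CH:9]=[CH2:2])=[CH2:7].CC/[CH:6]=[N:3]/C>>CC[C@H:6]1[CH2:2][CH:9]=[C:1](C(F)(F)F)[CH2:7][N:3]1C`. As drawn, from left to right, this step is a hetero-Diels-Alder reaction of a diene with a heterodienophile. On the left stands the diene `[CH2:2]=[CH:9][C:1](=[CH2:7])C(F)(F)F`. Its two methylene ends are C2 and C7. C9 joins C2 to C1, and C1 carries the trifluoromethyl group and is also joined to C7. The partner `CC/[CH:6]=[N:3]/C` has a double bond, C6-N3, with the ethyl group on C6 and a methyl group on N3.

Two bonds form: C2-C6 forms, and C7-N3 forms. Within the diene, C1-C7 drops to a single bond and C2-C9 drops to a single bond, while C9-C1 rises to a double bond. C6-N3 drops to a single bond. The product is a six-membered ring holding those two new bonds, with the trifluoromethyl group still on C1, the ethyl group on C6 and the methyl group on N3. At the saddle point the reacting atoms form a ring of six atoms, C2, C9, C1, C7, N3 and C6, and the shape is exo, with ethyl as the reference group.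

That saddle point and the minima on both sides were optimised at B3LYP-D3(BJ)/def2-SVP, and every other level here is a single point on those geometries. A barrier is always a barrier at some level, and I want to know which one I am reading. How high is the barrier at the level of the geometries? What energy separates the two sides of the reaction there? And what numbers do the other two levels put on these same structures?

What follows is electronic energy at B3LYP-D3(BJ)/def2-SVP in the gas phase, with each barrier counted from the separated molecules, wherever nothing else is named. For this saddle point the calculation finds a barrier that comes to 13.0 kcal/mol in electronic energy above the separated molecules at B3LYP-D3(BJ)/def2-SVP in the gas phase. Across the whole step there is a reaction energy that comes to -36.0 kcal/mol in electronic energy between the separate, relaxed molecules of the two sides at B3LYP-D3(BJ)/def2-SVP in the gas phase.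

Now the single points, taken one level after the other, starting with M06-2X/6-311+G(d,p). The saddle point now carries a barrier that comes to 16.0 kcal/mol in electronic energy above the separated molecules at M06-2X/6-311+G(d,p)//B3LYP-D3(BJ)/def2-SVP in the gas phase. As for the shift, going from B3LYP-D3(BJ)/def2-SVP to M06-2X/6-311+G(d,p)//B3LYP-D3(BJ)/def2-SVP, in electronic energy in the gas phase, raises the barrier, counted from the separated molecules, by 3.0 kcal/mol. The two ends of the step are separated by a reaction energy that comes to -36.6 kcal/mol in electronic energy between the separate, relaxed molecules of the two sides at M06-2X/6-311+G(d,p)//B3LYP-D3(BJ)/def2-SVP in the gas phase.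

The remaining level to look at is ωB97M-V/def2-TZVP. Here the saddle point carries a barrier that comes to 18.8 kcal/mol in electronic energy above the separated molecules at ωB97M-V/def2-TZVP//B3LYP-D3(BJ)/def2-SVP in the gas phase. Set against the starting level, going from B3LYP-D3(BJ)/def2-SVP to ωB97M-V/def2-TZVP//B3LYP-D3(BJ)/def2-SVP, in electronic energy in the gas phase, raises the barrier, counted from the separated molecules, by 5.8 kcal/mol. For the two ends of the step, the single points yield a reaction energy that comes to -35.7 kcal/mol in electronic energy between the separate, relaxed molecules of the two sides at ωB97M-V/def2-TZVP//B3LYP-D3(BJ)/def2-SVP in the gas phase.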